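`C[C:8](C)([C:9](N)=O)[NH:4][CH3:6]`

Which bonds have to be made and broken among C9, C8, C6 and H6 in `C[C:8](C)([C:9](N)=O)[NH:4][CH3:6]>>C[C-:8](C)[NH+:4]=[CH2:6].N[CH:9]=O`? The steps classed with this one are steps that start from one molecule, taken from two public data sets and computed anew; they share one pattern of bonds with it: a carbon-hydrogen bond forms, a carbon-carbon bond breaks, a carbon-hydrogen bond breaks and a carbon-nitrogen single bond becomes a double bond. In the steps of one class the same bonds change and the same ones share an atom; the members have at most 10 non-hydrogen atoms.

What is the reactant? `[CH3:6][NH:4][C:8](C)(C)[C:9](N)=O` is one open-chain amide. Its C8 is a quaternary carbon that bears two methyl groups, the amide carbon C9 and the nitrogen N4. N4 carries one hydrogen and the methyl carbon C6, and H6 is one of the three hydrogens on C6. C9 carries the carbonyl oxygen and an amino group. The atoms C6, N4, C8 and C9 form one chain, with H6 on its C6 end.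

Which bonds change, and between which atoms? C9-H6 forms. C8-C9 breaks, and C6-H6 breaks. H6 is bonded to C6 in the reactant and to C9 on the product side, and C9 has lost its link to C8. One molecule on the left faces two on the right.

What stands on the product side? Formamide, `N[CH:9]=O`, carries the former H6 on C9, beside its oxygen and its amino group. The partner `[CH2:6]=[NH+:4][C-:8](C)C` is drawn with a double bond from N4 to the methylene end C6, a formal positive charge on N4, and a formal negative charge on C8, which now bears two methyl groups and N4.

Measured from the minimum at the reactant end of the path, the two barriers share one level, B3LYP-D3(BJ)/def2-SVP, which also gave geometries and harmonic frequencies; the gas counts as ideal, 1 atm, 298.15 K; in this class one molecule passes through the saddle point. Zero-point energy, thermal enthalpy and entropy all change on the way up; the first two changes, and minus the temperature times the third, make the electronic barrier a free energy of activation. In free energy the barrier of this step reads 58.4 kcal/mol, in electronic energy 62.2 kcal/mol: they differ by the correction, -3.8 kcal/mol. Among 69 steps of this class the correction runs from -7.3 kcal/mol to -4.1 kcal/mol in four cases of five, with -6.3 kcal/mol as its median; the step told here lies over that range. Taking 6.3 kcal/mol off the electronic barrier of each of these steps gave the one in free energy to within 2.2 kcal/mol in at least four cases in five: the margin to keep. Here: 55.9 kcal/mol with the median correction, 58.4 kcal/mol by the calculation: 2.5 kcal/mol apart, outside the margin. B3LYP-D3(BJ)/def2-SVP puts this step's electronic barrier too low: on the same geometries ωB97M-V/def2-TZVP gives 69.8 kcal/mol.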